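Groups at the reacting atoms, straight off the drawing `C[C:1]([O:5][CH2:9][C:6](Oc1ccccc1)=[CH2:8])=[S:3]>>C[C:1](=[O:5])[S:3][CH2:8][C:6](Oc1ccccc1)=[CH2:9]`: C1 carries a methyl group, a double bond to S3 and a single bond to O5. O5 is joined to the methylene C9, and C9 to C6. C6 carries a phenoxy group and the double bond to the terminal methylene C8. Note for later: S3 and C8 are the two ends of this chain, with C1, O5, C9 and C6 between them.

As drawn, from left to right, this step is a concerted [3,3] rearrangement of an O-allylic thiono compound to the S-allylic thiolo compound.

Bond bookkeeping: one bond forms, S3-C8, and one breaks, O5-C9. In the same step C1-O5 rises to a double bond and C9-C6 rises to a double bond, while S3-C1 drops to a single bond and C6-C8 drops to a single bond. At the saddle point the reacting atoms form a ring of six atoms, a chair. New in the product `[CH2:9]=[C:6]([CH2:8][S:3][C:1](C)=[O:5])Oc1ccccc1`: C1 is now a carbonyl carbon, with O5 as its carbonyl oxygen, S3 bears the methylene C8, and C9 is the terminal methylene on C6.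

The two barriers told here count from the reactant at its lowest located minimum; in this class one molecule passes through the saddle point; all at B3LYP-D3(BJ)/def2-SVP, geometries and harmonic frequencies too, as an ideal gas at 298.15 K and 1 atm. From electronic to Gibbs free energy a barrier adds three changes: zero-point energy, thermal enthalpy, and entropy times minus the temperature. This step's barrier: 30.4 kcal/mol in electronic energy, 29.0 kcal/mol in free energy; the correction is -1.4 kcal/mol. Among 236 steps of this class the correction runs from -1.6 kcal/mol to -0.1 kcal/mol in four cases of five, with -0.9 kcal/mol as its median; the step told here lies inside that range. On a further step of the class take 0.9 kcal/mol off the electronic barrier and keep a margin of 0.8 kcal/mol: that held in at least four of five counted steps. Tried on this step: 30.4 kcal/mol with 0.9 kcal/mol taken off comes to 29.5 kcal/mol; the calculation gives 29.0 kcal/mol: 0.5 kcal/mol off, inside the margin.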